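A fluorine atom sits on the four-membered ring of `F[C@H:3]1[CH2:5][CH:6]=[N:7]1`. It stands on C3, which also bears one hydrogen and is bonded to N7 and C5. C5 is a methylene carbon, and C6 bears one hydrogen and a double bond to N7. The step as drawn runs `F[C@H:3]1[CH2:5][CH:6]=[N:7]1>>F/[CH:3]=[N:7]/[CH:6]=[CH2:5]`. As drawn, from left to right, this step is a four-electron ring opening of a 1-azetine.

C5-C3 breaks, so the ring opens. N7-C3 rises to a double bond, C5-C6 rises to a double bond, and C6-N7 drops to a single bond. The fluorine stays on C3 in the product `C=C/N=C/F`. How many stages does the path have? The path has a single stage.

How long is the breaking bond at the saddle point? The optimised structures have C5-C3 measuring 1.55 Å at the reactant end of the path and C5-C3 measuring 2.06 Å at the transition state. By bond order is meant the Wiberg bond order in the IAO basis, by charge the IAO charge, at B3LYP-D3(BJ)/def2-SVP. How far has each changing bond come there? For the breaking bond the calculation gives a C5-C3 bond order of 0.55 at the transition state, and C5-C3 stands at 46% of its change in bond order. The remaining bonds show a C5-C6 bond order of 1.36, an N7-C3 bond order of 1.33 and a C6-N7 bond order of 1.54. Where does this point lie between reactant and product? This is a central transition state.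

Does charge gather at either end of the breaking bond? The methylene carbon carries -0.31 e on C5 at the reactant end of the path and -0.36 e on C5 at the transition state. The fluorine-bearing carbon carries 0.30 e on C3 at the reactant end of the path and 0.31 e on C3 at the transition state.

How high is the climb, and where does the step end? Energies are given in free energy (low modes after Grimme, 1 M) at M06-2X/def2-TZVP//B3LYP-D3(BJ)/def2-SVP in the gas phase, unless something else is named, and a barrier is counted from the minimum at the reactant end of the path. The opening of the ring meets a barrier of 27.6 kcal/mol in free energy (low modes after Grimme, 1 M) above the minimum at the reactant end of the path at M06-2X/def2-TZVP//B3LYP-D3(BJ)/def2-SVP in the gas phase. The path closes with a -10.9 kcal/mol reaction energy in free energy (low modes after Grimme, 1 M) between the minima at the two ends of the path at M06-2X/def2-TZVP//B3LYP-D3(BJ)/def2-SVP in the gas phase.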